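In `O=c1o[cH:6][cH:7][cH:9][cH:1]1`, C6 carries the ring oxygen and C1 stands next to the carbonyl carbon, with C7 and C9 between them in the six-membered ring. In `c1csc([CH:5]=[CH2:3])c1`, C5 carries the thienyl ring and C3 is the bare methylene end. The step as drawn is `O=c1o[cH:6][cH:7][cH:9][cH:1]1.c1csc([CH:5]=[CH2:3])c1>>O=C1O[C@@H:6]2[CH:7]=[CH:9][C@H:1]1[C@@H:5](c1cccs1)[CH2:3]2`. Two bonds form, C1-C5 and C6-C3. C9-C7 rises to a double bond, while C1-C9, C7-C6 and C5-C3 each drop to a single bond. In the drawn product the ring oxygen and the carbonyl carbon form the bridge between C6 and C1.

The step drawn here, read from left to right, is a Diels-Alder reaction of a 2-pyrone with an alkene.

The forecaster reasoned that the lactone carbonyl would withdraw from the ring and make C6 the most electrophilic end. The forecaster expected C3 to be the nucleophilic end of the alkene, since the thienyl group should delocalise charge developing at C5. The forecaster thought that C1 would be the less activated end and that C5 would be stabilised as a benzylic-type centre. C6 and C3 should then approach each other first, and C1-C5 should lag. One concerted passage with no intermediate should give a path of one stage. The transition state should sit in a central position on that path. The forecaster judged that the loss of the complex geometry and a moderate polarity mismatch would fix the height of the barrier.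

Energies are given in electronic energy at B3LYP-D3(BJ)/def2-SVP in the gas phase and a barrier is counted from the complex of the two partners, unless something else is named. Bond orders are Wiberg bond orders in the IAO basis and charges are IAO charges.

The two bonds to look at are C6-C3 and C1-C5. 25% into the stretch of the path in which the bonds change, the electronic energy at B3LYP-D3(BJ)/def2-SVP in the gas phase stands at 18.8 kcal/mol above the complex of the two partners; C1-C5 is 2.70 Å long (bond order 0.11), C6-C3 is 2.16 Å long (0.28).

Where does the transition state lie? The transition state is reached at 38% of the stretch of the path in which the bonds change. On its position along the path, the blind forecast that the transition state would be central does not hold: early or late is judged here by the bond orders: on average the two forming bonds have come 38% of their way at the transition state (early under 40%, late over 60%), which makes it early; the place on the way, in per cent of the stretch, is a second measure.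

How high is that pass? The climb to it comes out as a barrier of 26.1 kcal/mol at ωB97M-V/def2-TZVP//B3LYP-D3(BJ)/def2-SVP in the gas phase, in electronic energy, above the complex of the two partners. Beside it stands a barrier of 22.1 kcal/mol at B3LYP-D3(BJ)/def2-SVP in the gas phase, in electronic energy, above the complex of the two partners. The blind forecast of 22.0 kcal/mol for the barrier in electronic energy above the complex of the two partners at B3LYP-D3(BJ)/def2-SVP in the gas phase lies 0.1 kcal/mol under the calculated value and counts as a hit.

Do C6-C3 and C1-C5 change together, or one after the other? The blind forecast that C6-C3 would change before C1-C5 along the path holds: along the path C6-C3 changes before C1-C5. C6-C3 has made half of its change by 36% of the stretch of the path in which the bonds change; C1-C5 has made half of its change by 64% of that stretch.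

As to the shape of the path, the blind forecast that the path would run in one stage holds: the path has a single stage.

Now C1-C5 is the bond to look at. 96% into the stretch of the path in which the bonds change, the electronic energy at B3LYP-D3(BJ)/def2-SVP in the gas phase stands at 4.7 kcal/mol below the complex of the two partners; C1-C5 is 1.79 Å long (bond order 0.82), C6-C3 is 1.55 Å long (0.96).

The point at 96% of that stretch is not the path's end: its energy stands 9.4 kcal/mol above the minimum at the product end of the path. The calculation gives a reaction energy of -14.1 kcal/mol at B3LYP-D3(BJ)/def2-SVP in the gas phase, in electronic energy, between the minima at the two ends of the path. With the geometries unchanged, a better level, ωB97M-V/def2-TZVP, gives this step a reaction energy of -21.7 kcal/mol.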